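`CO[C:10]1=[CH:7][C@H:1]2[C:2](=O)[O:4][C@@H:11]1[C:9](C)=[C:3]2Br>>CO[c:10]1[cH:7][cH:1][c:3](Br)[c:9](C)[cH:11]1.O=[C:2]=[O:4]`

`CO[C:10]1=[CH:7][C@H:1]2[C:2](=O)[O:4][C@@H:11]1[C:9](C)=[C:3]2C(F)(F)F>>CO[c:10]1[cH:7][cH:1][c:3](C(F)(F)F)[c:9](C)[cH:11]1.O=[C:2]=[O:4]`

The pair shown is made of two reactions of a single class: from left to right as drawn, a retro-Diels-Alder loss of carbon dioxide from the bicyclic adduct of a 2-pyrone and an alkyne each time.

One swap between the two structures: C3 carries a bromine atom in the bromo member and a trifluoromethyl group in the trifluoromethyl member. Left-hand side, each time: one bicyclic lactone, with bridgehead atoms C1 and C11 linked by three two-atom bridges, C2-O4, C7-C10 and C3-C9. Right-hand side, each time: two separate molecules, a benzene ring and carbon dioxide. Two bonds break, C1-C2 and C11-O4, and that releases C2 and O4 as part of the carbon dioxide. C2-O4 rises to a double bond there. The six-membered ring C1, C7, C10, C11, C9, C3 is what remains of the bicycle. Its single bonds C1-C7, C1-C3, C10-C11 and C11-C9 gain double-bond character, and C7-C10 and C3-C9, drawn double on the left, are ring bonds of the benzene on the right. Now the changed group. On the left it stands on C3, an atom of the C3-C9 bridge, and C3 is bonded to C1, one end of the breaking C1-C2 bond. C11, at the breaking C11-O4 bond, is two bonds from C3. On the right the group stands on the ring atom C3, between C1 and C9, in the benzene product.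

The structures of reactants and products were optimised once, in the gas phase, and both media use them; a difference of 1.0 kcal/mol or less is too close to call; above that, the lower reaction energy is the more negative or less positive one; for both members the reaction energy is taken between the separate, relaxed molecules of the two sides, right-hand side less left-hand side; only the medium changes; the reaction energies stay electronic and at B3LYP-D3(BJ)/def2-SVP.

In the gas phase the reaction energy of the bromo member is -44.3 kcal/mol and that of the trifluoromethyl member -45.9 kcal/mol; the difference comes to 1.6 kcal/mol, and the lower value belongs to the trifluoromethyl member.

The reaction energies in a conductor-like polarizable continuum model of toluene are -43.0 kcal/mol (the bromo member) and -44.3 kcal/mol (the trifluoromethyl member), so that the trifluoromethyl member lies 1.3 kcal/mol lower.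

The difference, the trifluoromethyl member's reaction energy less the bromo member's, is what a formal exchange would cost or give: the trifluoromethyl member's reaction forwards together with the bromo member's backwards.

On going from the gas phase to the conductor-like model of toluene the reaction energy of the bromo member shifts by +1.3 kcal/mol, the one of the trifluoromethyl member by +1.6 kcal/mol; with its sign, the difference is -1.6 kcal/mol before and -1.3 kcal/mol after the change, 0.3 kcal/mol apart.

The count for this class covers 326 pairs built from 245 reactions: the median shift of a reaction energy is 1.6 kcal/mol in size, the median change of a difference 0.1 kcal/mol; eight in ten differences change by 0.3 kcal/mol or less; a lower member is named in the gas phase in 247 pairs; in the conductor-like model of toluene that member stays lower in 239, gives way in none, and the call is too close in 8; this pair is part of that count.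

Given a further pair from this class, the difference in the gas phase is kept as the estimate in the conductor-like model of toluene, with 0.3 kcal/mol either way covering eight cases out of ten; in 239 of the 247 ranked pairs the lower member stays the same; for a single reaction energy the median shift is 1.6 kcal/mol, two times the difference's 0.1 kcal/mol or more; agreement between the two settings is counted; the accuracy of the continuum model is a separate matter.

In this pair the difference changes by 0.3 kcal/mol, within the rule's 0.3 kcal/mol; and the trifluoromethyl member keeps the lower reaction energy from the gas phase to the conductor-like model of toluene.

How often such an estimate holds was counted on some computed cases of the class; for further cases it may hold less often.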